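`COC(=O)[C@H]1[C@@H](S(C)(=O)=O)[C@H:6]2[CH:2]=[N:1][C@:7]1(C)[N:8]=[N:9]2`

Start with C7-N8 and N9-C6, the two bonds you have to look at in this step: `COC(=O)[C@H]1[C@@H](S(C)(=O)=O)[C@H:6]2[CH:2]=[N:1][C@:7]1(C)[N:8]=[N:9]2>>COC(=O)[C@H]1[C@@H](S(C)(=O)=O)[CH:6]=[CH:2][N:1]=[C:7]1C.[N:9]#[N:8]`. The step drawn here, read from left to right, is a retro-Diels-Alder loss of dinitrogen from the bridged adduct of an azine and an alkene or allene.

What do you have on the left? The molecule `COC(=O)[C@H]1[C@@H](S(C)(=O)=O)[C@H:6]2[CH:2]=[N:1][C@:7]1(C)[N:8]=[N:9]2` is bicyclic: C6 and C7 are its bridgeheads, and three bridges of two atoms each run between them. One bridge is the pair N8 and N9, joined by a double bond. A second is the pair C2 and N1, also joined by a double bond. The third is a pair of unlabelled carbons: the one bonded to C7 bears the ester group, and the one bonded to C6 bears the methylsulfonyl group.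

And on the right? You have two molecules, `COC(=O)[C@@H]1[C:7](C)=[N:1][CH:2]=[CH:6][C@@H]1S(C)(=O)=O`, a single six-membered ring that holds N1, and dinitrogen, `[N:9]#[N:8]`. Which bonds are gone? C7-N8 breaks and N9-C6 breaks, and with them the nitrogen bridge leaves the bicyclic frame as a molecule of its own, in which N8-N9 is a triple bond.

What is new in the ring? No two atoms that were apart on the left become bonded on the right. C7-N1 rises to a double bond, C6-C2 rises to a double bond, and C2-N1 drops to a single bond. Now look at the two bridgeheads: C7 carries a methyl group and C6 a hydrogen, and both are stereocentres on the left and neither is on the right.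

The level is B3LYP-D3(BJ)/def2-SVP in the gas phase, for geometries and harmonic frequencies too; the class is one in which one molecule becomes two; each reaction energy is the difference between the separate, relaxed molecules of the two sides: what the product side has, less what the reactant side has; each species counts as an ideal gas at 1 atm, 298.15 K. For this step the calculation gives a reaction energy of -37.4 kcal/mol in electronic energy and of -52.3 kcal/mol in free energy: its correction is -14.9 kcal/mol. -12.7 kcal/mol is the entropy term by itself: splitting one molecule into two trades vibration for translation and rotation; zero-point energy and thermal enthalpy make up the other -2.2 kcal/mol of the correction. Class aside, over 8,144 computed steps in which one molecule becomes two, none larger than 24 non-hydrogen atoms, the median of the corrections is -15.1 kcal/mol and four in five fall between -17.1 kcal/mol and -13.3 kcal/mol; so a step of no known class is estimated by its electronic reaction energy less 15.1 kcal/mol, with 2.0 kcal/mol as the margin. The margin is too narrow for some kinds of splitting, though, which take off about 18 kcal/mol. Counting this class alone, 538 steps give a median correction of -15.3 kcal/mol, four in five between -15.8 kcal/mol and -14.9 kcal/mol; the step told here stands at the upper end of that range. With the class known, take 15.3 kcal/mol off a further step's electronic reaction energy to get the one in free energy, with a margin of 0.5 kcal/mol, as far as that range reaches from the median; it is the correction's spread that the margin measures: how accurate the reaction energy is at this level is another matter. This step by the coarser rule: -52.5 kcal/mol, against -52.3 kcal/mol from the calculation, a gap of 0.2 kcal/mol, inside that rule's margin of 2.0 kcal/mol. With the class known, -37.4 kcal/mol less 15.3 kcal/mol comes to -52.7 kcal/mol, which leaves 0.4 kcal/mol to the computed -52.3 kcal/mol, inside the class's margin of 0.5 kcal/mol; of the two the rule by the count of molecules lands nearer.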